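`CC(=O)[C:7]#[N+:9][O-:5].C[C:1]#[CH:4]`

An acetyl group sits on C7 and a methyl group on C1 in the reaction `CC(=O)[C:7]#[N+:9][O-:5].C[C:1]#[CH:4]>>CC(=O)[c:7]1[n:9][o:5][c:1](C)[cH:4]1`. As drawn, from left to right, this step is a 1,3-dipolar cycloaddition of a nitrile oxide to an alkyne. The nitrile oxide is a chain of three heavy atoms, C7, N9 and O5. C7 is triply bonded to N9, and its other neighbour is the carbonyl carbon of the acetyl group, which places a ketone carbonyl directly next to a reacting carbon. N9 carries the formal positive charge. O5, joined to N9 by a single bond, carries the formal negative charge and bears no other substituent. The alkyne is propyne, with a triple bond between C1 and C4. Its two carbons differ as drawn: C1 bears the methyl group, whereas C4 is the terminal carbon and bears a hydrogen atom. Two bonds form in this step, and they join the ends of the two partners: C7-C4 and O5-C1. The labels fix the orientation: the acetyl-bearing carbon meets the hydrogen-bearing alkyne carbon, and the oxygen meets the methyl-bearing alkyne carbon. At the saddle point the reacting atoms C7, N9, O5, C1 and C4 form a ring of five atoms. The triple bonds C7-N9 and C4-C1 give way to ring bonds in the same step, and none of the bonds among these atoms breaks. The product is a five-membered ring with nitrogen and oxygen as neighbours, and it carries the acetyl group on C7, a hydrogen atom on C4 and the methyl group on C1. On geometries from B3LYP-D3(BJ)/def2-SVP throughout: electronic energies in the gas phase, with barriers from the separated molecules. -4.9 kcal/mol: by so much this step's barrier moves from B3LYP/def2-SVP, 10.1 kcal/mol, to B3LYP-D3(BJ)/def2-SVP, 5.2 kcal/mol. Of its class 111 steps are computed alike: for them that move has a median of -6.8 kcal/mol, and eight of ten lie between -8.5 kcal/mol and -5.2 kcal/mol: this step lies over the upper end of that span. Add the class's median to a barrier at B3LYP/def2-SVP: in eight of ten or more of these steps the sum lay within 1.7 kcal/mol of the barrier at B3LYP-D3(BJ)/def2-SVP; on a next step of the class allow for as much. This step's own sum, 3.3 kcal/mol, misses its barrier at B3LYP-D3(BJ)/def2-SVP by 1.9 kcal/mol: more than the allowance; taken as it is, the barrier at B3LYP/def2-SVP misses that at B3LYP-D3(BJ)/def2-SVP by 4.9 kcal/mol; this step is one of the 111 steps counted.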